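How does this four-membered ring ketone come apart along its path?

Let us begin with the drawing. The reaction as drawn is `O=[C:9]1[CH:2]=[C:1](C2OCCO2)[CH2:6]1>>O=[C:9]=[CH:2][C:1](C1OCCO1)=[CH2:6]`. The reactant holds a four-membered ring with a carbonyl group in it. Going round that ring we meet C9, C2, C1 and C6. C9 carries the carbonyl oxygen. Next to it stands C2, which bears one hydrogen and a double bond to C1. C1 carries the only substituent, a second ring. That second ring is five-membered and has two oxygen atoms. It is joined to C1 through the carbon between those oxygens. C6 is a methylene group, and it links C1 back to C9.

Now read the right-hand side. C9-C6 breaks, and the ring of the reactant is open. C9-C2 rises to a double bond, so C9 now carries two double bonds, one to oxygen and one to C2. C1-C6 rises to a double bond, which leaves C6 as a methylene end. C2-C1 drops to a single bond. The five-membered ring stays on C1 as it was.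

As drawn, from left to right, this step is an electrocyclic ring opening of a cyclobutenone to a vinylketene.

What the drawing leaves open is the course of the energy along the way. Two conventions to read the path by. The setting, unless another is named: electronic energy, B3LYP-D3(BJ)/def2-SVP, the gas phase; a barrier is measured from the minimum at the reactant end of the path. By bond order is meant the Wiberg bond order in the IAO basis.

Keep your eye on C9-C6, the bond that breaks, as we walk from the reactant end. 23% of the way along the stretch of the path in which the bonds change the electronic energy at B3LYP-D3(BJ)/def2-SVP in the gas phase lies 15.8 kcal/mol above the minimum at the reactant end of the path; C9-C6 measures 1.85 Å (bond order 0.75).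

Where does the transition state lie? The transition state lies at 54% of the stretch of the path in which the bonds change.

How high is it? The step faces a barrier of 24.9 kcal/mol at B3LYP-D3(BJ)/def2-SVP in the gas phase, in electronic energy, above the minimum at the reactant end of the path. Beside it stands a barrier of 27.8 kcal/mol at ωB97M-V/def2-TZVP//B3LYP-D3(BJ)/def2-SVP in the gas phase, in electronic energy, above the minimum at the reactant end of the path.

How far has the breaking bond C9-C6 come there? Early or late is judged here by the bond order: the breaking bond has come 55% of its way at the transition state (early under 40%, late over 60%), which makes it central; the place on the way, in per cent of the stretch, is a second measure.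

At what place on the path is C9-C6 half changed? C9-C6 is half changed at 50% of the stretch of the path in which the bonds change. The path has a single stage.

Look again at C9-C6. 98% of the way along the stretch of the path in which the bonds change the electronic energy at B3LYP-D3(BJ)/def2-SVP in the gas phase lies 9.8 kcal/mol above the minimum at the reactant end of the path; C9-C6 measures 2.46 Å (bond order 0.11).

From the point at 98% of that stretch the energy has 14.6 kcal/mol yet to fall to the minimum at the product end of the path. The calculation gives the step a reaction energy of -4.8 kcal/mol at B3LYP-D3(BJ)/def2-SVP in the gas phase, in electronic energy, between the minima at the two ends of the path.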